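I read the drawing before anything else: `c1n([C:8](c2c(OCCCc3ccc(Cl)cc3)cccc2)=[CH2:3])ccn1.[C:2](F)(F)F>>[C:8](c1ccccc1OCCCc1ccc(cc1)Cl)([CH2:3][C:2](F)(F)F)n1cncc1`. C3 is a bare methylene carbon. Its neighbour C8 carries an imidazole ring, bound through nitrogen, and an aryl ring with an ether oxygen at the ortho position. C2 carries three fluorines. One bond forms: C3-C2. C3-C8 turns into a single bond. In the product, C8 carries the unpaired electron. In kind, the step is an attack of a carbon radical at the methylene end of a vinyl arene.

I take the forecaster's reasoning next. The forecaster reasoned that the trifluoromethyl radical was electron-poor and that the alkene was electron-rich. It thought that the imidazole and the aryl ring would both delocalise the new radical at C8. It concluded that this polar match and a strong release of energy would give a very early transition state with almost no intrinsic barrier. It argued that some attraction between the partners would have to be given up at the saddle point, so the barrier should be a little larger for that loss. The forecaster expected the forming C3-C2 bond to stay long at the transition state.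

Now I commit to the calculation. Geometries and energies stem from OrbMol v2 (a neural network potential). I fix the convention here: gas-phase electronic energy is meant, measured from the complex of the two partners.

I begin with the alkene. The reactant has a C3-C8 length of 1.33 Å at the path's start. I move to the saddle point, which shows C3-C8 measuring 1.34 Å at the transition state and a C3-C2 distance of 2.58 Å at the transition state. The forecast of 2.40 Å for C3-C2 came out 0.18 Å too short. I check the other side. The product has a C3-C8 length of 1.50 Å in the path's last minimum and a C3-C2 distance of 1.52 Å at the path's product end.

What is the barrier? The step faces a 1.4 kcal/mol barrier. The blind forecast of 3.0 kcal/mol for the barrier came out 1.6 kcal/mol too high. One question remains: where does the product lie? For this step I find a reaction energy that comes to -45.3 kcal/mol between the two end minima. Only one starting arrangement and conformer of the partners was followed. The potential stands in for ωB97M-V/def2-TZVPD.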